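`Fc1ccc(-c2ccccc2[C:4]2=[CH:5][C:2](=[O:10])[C:3](=[O:7])[O:6]2)cc1>>Fc1ccc(-c2ccccc2[C:4]([CH:5]=[C:2]=[O:10])=[O:6])cc1.[C-:3]#[O+:7]`

`c1ccc([C:4]2=[CH:5][C:2](=[O:10])[C:3](=[O:7])[O:6]2)c(C2OCCO2)c1>>c1ccc([C:4]([CH:5]=[C:2]=[O:10])=[O:6])c(C2OCCO2)c1.[C-:3]#[O+:7]`

Read from left to right, both reactions drawn here are of one class: each is a loss of carbon monoxide from a furan-2,3-dione to an alpha-oxoketene.

Both reactions start from the same five-membered ring of four carbon atoms and one oxygen atom, with a benzene ring attached to it. Within this ring, C4 carries the benzene ring and is double-bonded to C5, which bears the ring's one hydrogen atom. C5 is joined to C2, the carbonyl carbon that holds O10; C2 is joined to C3, the carbonyl carbon that holds O7; and C3 is joined to the ring oxygen O6, which closes the ring at C4. Two bonds break: O6-C3 and C3-C2. The ring opens, and C3 departs with O7 as carbon monoxide. In the remaining fragment O6-C4 rises to a double bond, C5-C4 drops to a single bond and C2-C5 rises to a double bond; in the carbon monoxide C3-O7 rises to a triple bond. The one changed group stands on the benzene ring, and two carbon atoms of that ring lie between the group and C4. In the 4-fluorophenyl member this group is a second benzene ring, with fluorine on the carbon opposite its point of attachment. In the 1,3-dioxolan-2-yl member it is a saturated five-membered ring of three carbon atoms and two oxygen atoms, bound through the carbon between the two oxygen atoms. The products of each member are carbon monoxide and the open chain O10, C2, C5, C4, O6, a ketene on the benzene ring that keeps the changed group.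

A barrier means, for both members, the height above the reactant at its lowest located minimum; electronic energy and the level B3LYP-D3(BJ)/def2-SVP apply to every barrier here; two barriers that lie 1.0 kcal/mol or less apart count as too close to call; both media use one set of geometries, optimised in the gas phase.

The barriers in the gas phase are 28.4 kcal/mol for the 4-fluorophenyl member and 29.9 kcal/mol for the 1,3-dioxolan-2-yl member; the gap is 1.5 kcal/mol, and the lower barrier is the 4-fluorophenyl member's.

In a conductor-like polarizable continuum model of toluene one finds a barrier of 30.0 kcal/mol for the 4-fluorophenyl member and of 31.4 kcal/mol for the 1,3-dioxolan-2-yl member: the 4-fluorophenyl member has the lower barrier, by 1.4 kcal/mol.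

From the gas phase to the conductor-like model of toluene the 4-fluorophenyl member's barrier moves by +1.6 kcal/mol and the 1,3-dioxolan-2-yl member's by +1.5 kcal/mol; the gap between the two, counted as the 1,3-dioxolan-2-yl member's barrier less the 4-fluorophenyl member's, changes from +1.5 kcal/mol to +1.4 kcal/mol, by 0.1 kcal/mol.

Among 345 counted pairs that 238 reactions of the class form, 1.6 kcal/mol is the median size of a barrier's move and 0.2 kcal/mol that of a gap's; eight of ten gaps move by 0.5 kcal/mol or less; the order that is called in the gas phase, in 196 pairs, stands in the conductor-like model of toluene in 185, is turned round in none and is too close to call in 11; the count takes in this pair too.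

As for a further pair of this class, the gap in the conductor-like model of toluene is estimated as the gap in the gas phase, plus or minus 0.5 kcal/mol in eight cases of ten; the barriers themselves move at least twice as far: 1.6 kcal/mol in the median against 0.2 kcal/mol; these numbers are on the change of medium alone, not on how true the continuum model is.

The gap of this pair moves by 0.1 kcal/mol, which lies within the 0.5 kcal/mol that covers eight cases of ten; the pair's order holds: the 4-fluorophenyl member has the lower barrier in the gas phase and in the conductor-like model of toluene.

How often such an estimate holds was counted on some computed cases of the class; for further cases it may hold less often.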